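Faced with `[CH2:8]=[O+:6][O-:3].Clc1cccc([CH:4]=[CH2:5])c1>>Clc1cccc([C@H:4]2[CH2:8][O:6][O:3][CH2:5]2)c1`, the forecaster thought of a very reactive three-atom unit meeting a vinyl group.

The step drawn here, read from left to right, is a 1,3-dipolar cycloaddition of a carbonyl oxide to an alkene.

What do the drawn structures fix before any energy enters? Partner A is `[CH2:8]=[O+:6][O-:3]`, which bears O3, O6 and C8, and partner B is `[CH2:5]=[CH:4]c1cccc(Cl)c1`, which bears C4 and C5. In partner A the central atom O6 carries the positive formal charge and the terminal atom O3 the negative one, while C8 is a methylene end joined to O6 by a double bond. Each partner is neutral overall. In partner B the vinyl group hangs on a benzene ring at C4, C5 is the terminal methylene end, and a chlorine stands meta to the vinyl group. Two bonds form, C8-C4 and O3-C5. The double bonds C8-O6 and C4-C5 each drop to a single bond. The product carries a five-membered ring of three carbons and two oxygens. Going round that ring one meets C4, C8, O6, O3 and C5, and the two oxygens end up side by side.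

How high should the climb from the complex be? The forecaster judged the dipole very reactive from its positive central oxygen and its negative terminal oxygen. It expected the two ends, O3 and C8, to add across the vinyl group in a single transition state. It assumed the barrier would rest mostly on the distortion needed to bend the alkene.

Where should the atoms stand at the transition state? The forecaster reasoned that partial positive or radical character at C4 would draw stabilisation from the aryl ring. It expected the chlorine to change this picture only slightly. The forecaster concluded that O3 would come close to C5 and that C8 would stay further off from C4. Both distances should still exceed the final single-bond lengths, so the forecaster concluded that the transition state would be early.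

Now to the computed saddle point, whose shape is exo. For the new carbon-carbon bond, the optimised path ends with C8-C4 measuring 1.56 Å at the product end of the path and passes the saddle point with C8-C4 measuring 2.51 Å at the transition state. The forecast of 2.35 Å for C8-C4 was 0.16 Å too short.

The new oxygen-carbon bond comes next. The same two points of the path give O3-C5 measuring 1.42 Å at the product end of the path and O3-C5 measuring 2.30 Å at the transition state. The forecast of 2.05 Å for O3-C5 was 0.25 Å too short.

The bond orders are of Wiberg's kind, in the IAO basis and the charges are IAO charges, at B3LYP-D3(BJ)/def2-SVP. How far have the two new bonds come at the saddle point? In the computed structure, the bond order of C8-C4 at the transition state, 0.19, and that of O3-C5, 0.22, are about the same. C8-C4 stands at 20% of its change in bond order at the transition state, and O3-C5 stands at 22% of its change in bond order. On average the two forming bonds stand at 21% of their change in bond order. The blind forecast that the transition state would be early holds: the transition state is early.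

What of the two old double bonds at that same point? The optimised structure has a C8-O6 bond order of 1.44 at the transition state and a C4-C5 bond order of 1.66.

Has charge passed between the two molecules by then? Partner B has given up 0.03 e of charge at the transition state, and partner A has taken up 0.03 e of charge at the transition state.

Which pair of frontier orbitals stands closer? Partner B brings the HOMO of partner B at -6.5 eV at B3LYP-D3(BJ)/def2-SVP, and partner A brings the LUMO of partner A at -2.6 eV at B3LYP-D3(BJ)/def2-SVP. The other pairing rests on the HOMO of partner A at -6.7 eV at B3LYP-D3(BJ)/def2-SVP and the LUMO of partner B at -1.4 eV at B3LYP-D3(BJ)/def2-SVP. The gap from the HOMO of partner A to the LUMO of partner B at B3LYP-D3(BJ)/def2-SVP, 5.3 eV, is larger than the gap from the HOMO of partner B to the LUMO of partner A at B3LYP-D3(BJ)/def2-SVP, 3.9 eV.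

The question of energy comes last, and its terms need fixing first. The level is ωB97M-V/def2-TZVP//B3LYP-D3(BJ)/def2-SVP in the gas phase and the energies are given in free energy (low modes after Grimme, 1 M), unless something else is named; a barrier is counted from the complex of the two partners. What does distortion cost each partner on the way to the saddle point? The electronic distortion energy of partner B at B3LYP-D3(BJ)/def2-SVP in the gas phase, 1.9 kcal/mol, is smaller than that of partner A, 3.2 kcal/mol. At this level, the forecaster's guess that the barrier would rest mostly on bending the alkene does not hold. Next comes an electronic interaction energy of -12.1 kcal/mol between the two distorted partners at the transition state at B3LYP-D3(BJ)/def2-SVP in the gas phase.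

What does the whole step deliver? The path from one minimum to the other has a reaction energy in free energy (low modes after Grimme, 1 M) between the minima at the two ends of the path at ωB97M-V/def2-TZVP//B3LYP-D3(BJ)/def2-SVP in the gas phase that comes to -56.0 kcal/mol.

How high, then, is the barrier itself? The barrier in free energy (low modes after Grimme, 1 M) above the complex of the two partners in the gas phase, always with the saddle point and the minima on both sides as optimised at B3LYP-D3(BJ)/def2-SVP, comes to 4.1 kcal/mol at B3LYP-D3(BJ)/def2-SVP, 5.2 kcal/mol at M06-2X/6-31G(d), 5.5 kcal/mol at ωB97X-D/6-311+G(d,p), 5.6 kcal/mol at ωB97X-D/def2-SVP and 4.7 kcal/mol at ωB97M-V/def2-TZVP. The blind forecast of 11.0 kcal/mol for the barrier in free energy (low modes after Grimme, 1 M) above the complex of the two partners at ωB97M-V/def2-TZVP//B3LYP-D3(BJ)/def2-SVP in the gas phase was 6.3 kcal/mol too high.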